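`CC(C)[C:2]#[N+:5][O-:6].C/[CH:4]=[CH:8]/[N+](=O)[O-]`

How high is the barrier when these two molecules close their ring, and does that figure change from one surrounding to another?

Start with the ring in which the bonds change: at the transition state the reacting atoms C2, N5, O6, C4 and C8 form a ring of five atoms, and the reaction as drawn is `CC(C)[C:2]#[N+:5][O-:6].C/[CH:4]=[CH:8]/[N+](=O)[O-]>>CC(C)[C:2]1=[N:5][O:6][C@H:4](C)[C@H:8]1[N+](=O)[O-]`. Take the first molecule, `CC(C)[C:2]#[N+:5][O-:6]`, atom by atom. An isopropyl group is bonded to C2. C2 is joined to N5 by a triple bond, and N5 is joined to O6 by a single bond. As drawn, N5 carries a positive formal charge and O6 a negative one, and the two ends of this chain of three atoms are C2 and O6.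

The second molecule, `C/[CH:4]=[CH:8]/[N+](=O)[O-]`, has a double bond between C4 and C8, drawn trans. C4 carries a methyl group and C8 carries a nitro group.

Now read the product, `CC(C)[C:2]1=[N:5][O:6][C@H:4](C)[C@H:8]1[N+](=O)[O-]`, against these two. C2 is bonded to C8 and O6 is bonded to C4, so the chain and the two alkene carbons close a five-membered ring. Two bonds form: C2-C8 and O6-C4. The drawing also shows the orientation: the carbon end of the chain is joined to the carbon bearing the nitro group, and the oxygen end is joined to the carbon bearing the methyl group. In the same step C2-N5 drops to a double bond and C8-C4 drops to a single bond. N5-O6 is drawn single on both sides, and the formal charges on N5 and O6 are gone from the product. The isopropyl, methyl and nitro groups stay on C2, C4 and C8, and the product drawing fixes the configuration at C4 and at C8. That is the step whose barrier you asked about.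

No structure was relaxed in a solvent: each number there rests on single points at the gas-phase geometries and is set against the gas phase; energies are electronic, at B3LYP-D3(BJ)/def2-SVP, the barrier counted from the complex of the two partners; 0.5 kcal/mol or less counts as about the same. For this step the calculation finds a barrier of 15.6 kcal/mol in the gas phase. In the conductor-like model acetonitrile lowers the barrier by 0.3 kcal/mol and toluene lowers it by 0.2 kcal/mol: both count as about the same as in the gas phase. In SMD acetonitrile lowers the barrier by 0.2 kcal/mol and toluene raises it by 0.4 kcal/mol: both count as about the same as in the gas phase. The two continuum models part most for toluene: SMD gives a barrier 0.6 kcal/mol higher than the conductor-like model. By charge is meant the IAO charge. The labelled atoms are C2, N5 and O6 of the chain and C4 and C8 of the alkene: at them C2-C8 and O6-C4 form, C2-N5 drops to a double bond, C8-C4 drops to a single bond, and N5-O6 is drawn single on both sides. At the transition state the labelled atoms bear 0.12 e less charge, signs aside, than at the reactant end of the path. In every 100 steps computed alike whose labelled atoms bear over 0.10 e less charge, signs aside, at the transition state, acetonitrile in the conductor-like model lowers the barrier in 31, raises it in 33 and leaves it about the same in 36: this step belongs to the 36 with about the same barrier; in SMD acetonitrile leaves this step's barrier about the same.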